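The groups on the reacting atoms can be read from the drawing. In `C/[N+:7]([O-:2])=[CH:8]/c1ccccc1F`, N7 carries a methyl group and the positive formal charge, and O2 carries the negative formal charge. C8 bears one hydrogen and a phenyl ring with fluorine on the ring carbon next to the point of attachment. In `FC(F)[C:1]#[CH:9]`, the triple bond C9-C1 has a difluoromethyl group on C1 and a hydrogen on C9. The step as drawn is `C/[N+:7]([O-:2])=[CH:8]/c1ccccc1F.FC(F)[C:1]#[CH:9]>>C[N:7]1[O:2][C:1](C(F)F)=[CH:9][C@H:8]1c1ccccc1F`.

As drawn, from left to right, this step is a 1,3-dipolar cycloaddition of a nitrone to an alkyne.

Two bonds form, C8-C9 and O2-C1. C8-N7 drops to a single bond. C9-C1 is drawn as a double bond in the product `C[N:7]1[O:2][C:1](C(F)F)=[CH:9][C@H:8]1c1ccccc1F`, whose five-membered ring contains N7, O2, C1, C9 and C8. At the saddle point the reacting atoms form a ring of five atoms. This saddle point and the minima on both sides were optimised at B3LYP-D3(BJ)/def2-SVP, and each further level in this discussion is a single point on those geometries.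

Two questions are open. How high is the barrier at the geometry's own level, and what does each further level give for the barrier and the reaction energy? The level is B3LYP-D3(BJ)/def2-SVP in the gas phase, the energies are given in electronic energy and a barrier is counted from the separated molecules, unless something else is named. The step has a 7.5 kcal/mol barrier in electronic energy above the separated molecules at B3LYP-D3(BJ)/def2-SVP in the gas phase. Alongside it stands a reaction energy of -47.4 kcal/mol in electronic energy between the separate, relaxed molecules of the two sides at B3LYP-D3(BJ)/def2-SVP in the gas phase.

What happens when only the basis set is exchanged? The level B3LYP-D3(BJ)/6-31G(d) keeps the functional and its dispersion term, and the calculation arrives at a 7.0 kcal/mol barrier in electronic energy above the separated molecules at B3LYP-D3(BJ)/6-31G(d)//B3LYP-D3(BJ)/def2-SVP in the gas phase. For the two sides of the step, this level's counterpart is a reaction energy of -49.0 kcal/mol in electronic energy between the separate, relaxed molecules of the two sides at B3LYP-D3(BJ)/6-31G(d)//B3LYP-D3(BJ)/def2-SVP in the gas phase. From B3LYP-D3(BJ)/def2-SVP to B3LYP-D3(BJ)/6-31G(d)//B3LYP-D3(BJ)/def2-SVP the barrier, counted from the separated molecules, moves by 0.5 kcal/mol: the two values count as about the same; both barriers are in electronic energy in the gas phase.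

The next level carries the basis set of the previous one and leaves out the dispersion term. What do the two quantities come to there? The saddle point now stands at a 14.6 kcal/mol barrier in electronic energy above the separated molecules at B3LYP/6-31G(d)//B3LYP-D3(BJ)/def2-SVP in the gas phase. The two sides are separated by a reaction energy of -42.4 kcal/mol in electronic energy between the separate, relaxed molecules of the two sides at B3LYP/6-31G(d)//B3LYP-D3(BJ)/def2-SVP in the gas phase. From B3LYP-D3(BJ)/def2-SVP to B3LYP/6-31G(d)//B3LYP-D3(BJ)/def2-SVP the barrier, counted from the separated molecules, rises by 7.1 kcal/mol; both barriers are in electronic energy in the gas phase.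

The remaining level differs from the geometry's own level in both functional and basis set. Its single point on the same saddle point yields a 10.3 kcal/mol barrier in electronic energy above the separated molecules at PBE0-D3(BJ)/def2-TZVP//B3LYP-D3(BJ)/def2-SVP in the gas phase. For the whole step it yields a reaction energy of -49.7 kcal/mol in electronic energy between the separate, relaxed molecules of the two sides at PBE0-D3(BJ)/def2-TZVP//B3LYP-D3(BJ)/def2-SVP in the gas phase. From B3LYP-D3(BJ)/def2-SVP to PBE0-D3(BJ)/def2-TZVP//B3LYP-D3(BJ)/def2-SVP the barrier, counted from the separated molecules, rises by 2.8 kcal/mol; both barriers are in electronic energy in the gas phase.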